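The groups at the reacting atoms can be read directly from the drawn reaction, `COC(=O)c1ccc([C:9]2=[CH:10][C:7](=[O:2])[C:5](=[O:8])[N:6]2C)cc1>>COC(=O)c1ccc(/[C:9]([CH:10]=[C:7]=[O:2])=[N:6]\C)cc1.[C-:5]#[O+:8]`. The step drawn here, read from left to right, is a loss of carbon monoxide from a pyrrole-2,3-dione to an imidoylketene. The reactant is built on a five-membered ring of N6, C5, C7, C10 and C9. N6 carries a methyl group and stands between C5 and C9. C5 and C7 are neighbouring carbonyl carbons, C5 bearing O8 and C7 bearing O2, so the ring holds two carbonyl groups side by side, with C5 bonded to the nitrogen. C10 bears one hydrogen and is joined to C9 by a double bond. C9 carries the aryl substituent, a benzene ring with a methyl ester group at the position para to C9. The ester group is attached to C9 through the benzene ring, and none of its bonds is among those that change as drawn.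

Read from left to right, the ring gives up one carbon. N6-C5 breaks and C5-C7 breaks, and C5 leaves with O8 as carbon monoxide. Both breaking bonds end at C5. No new bond joins atoms that were apart in the reactant: the remaining changes lie in bonds already present. N6-C9 rises to a double bond. C10-C9 drops to a single bond. C7-C10 rises to a double bond, so C10 now bears its hydrogen between C9 and C7, and C7 stands between C10 and O2 in the ketene unit. C5-O8, a double bond in the reactant as drawn, is the triple bond of carbon monoxide in the product. The two drawings fix the ends of the step and leave open the order in which these bonds change. The open chain of the product runs from the methyl group on N6 through C9 and C10 to C7 and O2, with the aryl group still on C9.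

How far a bond has come means the share that it has made of its change in Wiberg bond order between the path's two ends; energies are electronic, at B3LYP-D3(BJ)/def2-SVP, in the gas phase, counted from the minimum at the reactant end of the path. The step has a barrier of 45.2 kcal/mol and a reaction energy of +37.8 kcal/mol. The saddle point in numbers: N6-C5 2.08 Å (bond order 0.33) and C5-C7 2.29 Å (bond order 0.23). 73%: so far, on the mean, the two breaking bonds have come at the saddle point; over 49 steps of the class, computed alike, the median is 75%, and the middle eight tenths run from 71% to 78%: this step lies inside that span. Cut in two at their median reaction energy, +39.7 kcal/mol, these steps part so: the less uphill half has its saddle points at a median of 73%, the other half at 75%: in this class the bonds have come less far at the saddle points of the less uphill steps; this step is of the less uphill half. Its class beside two others computed alike, in the order of their median reaction energies; each gives that median and the median of how far the bonds have come at the saddle points: 405 steps of the kind a 1,3-dipolar cycloaddition of a sulfine (a thiocarbonyl oxide) to an alkyne: -57.5 kcal/mol, 30%; 415 steps of the kind a 1,3-dipolar cycloaddition of a nitrone to an alkene: -20.9 kcal/mol, 39%; this step's own class, 49 steps: +39.7 kcal/mol, 75%. Eight of ten or more of the steps of this step's class keep within 4 points of its median; allow for as much on a next step of the class; less far the less uphill that next step is. With the geometries unchanged, a better level, ωB97M-V/def2-TZVP, gives this step a reaction energy of +28.6 kcal/mol. At ωB97M-V/def2-TZVP the median reaction energy for this step's class would be about +31 kcal/mol in place of +39.7 kcal/mol. At ωB97M-V/def2-TZVP the median reaction energy for the 1,3-dipolar cycloaddition of a sulfine to an alkyne would be about -50 kcal/mol in place of -57.5 kcal/mol.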